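`C[C@H]1C[C@@H:2]2[CH:6]=[N:4][C@@:3]1(C)[N:9]=[N:1]2`

Let us start at the board with the two carbons that carry the bonds to nitrogen. C3 bears a methyl group, and its ring neighbour is a carbon with a second methyl group. C2 bears a hydrogen, and its ring neighbour is a methylene. These two carbons are joined through N1 and N9, through C6 and N4, and through that methylene and the methyl-bearing carbon. Written out, the step we want to follow is `C[C@H]1C[C@@H:2]2[CH:6]=[N:4][C@@:3]1(C)[N:9]=[N:1]2>>C[C@H]1C[CH:2]=[CH:6][N:4]=[C:3]1C.[N:1]#[N:9]`.

Reading across the arrow, C3-N9 breaks and N1-C2 breaks, and N1 and N9 leave as dinitrogen, with N1-N9 rising to a triple bond. In the ring that stays behind, C3-N4 rises to a double bond, C2-C6 rises to a double bond, and C6-N4 drops to a single bond. As drawn, from left to right, this step is a retro-Diels-Alder loss of dinitrogen from the bicyclic adduct of an azine and an alkene.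

How high is the saddle point between these two ends? From where do we count it? And how far does that number move with the level of theory and with the medium?

We fix our convention now: barriers are counted from the reactant at its lowest located minimum; unless something else is named they are given in electronic energy, in the gas phase, at ωB97M-V/def2-TZVP//B3LYP-D3(BJ)/def2-SVP. For this saddle point the calculation finds a barrier of 10.6 kcal/mol in electronic energy above the reactant at its lowest located minimum at ωB97M-V/def2-TZVP//B3LYP-D3(BJ)/def2-SVP in the gas phase. The minimum at the reactant end of the path is a starting point of its own, and from it we count a barrier of 10.6 kcal/mol in electronic energy above the minimum at the reactant end of the path at ωB97M-V/def2-TZVP//B3LYP-D3(BJ)/def2-SVP in the gas phase.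

Now we keep the geometries and change the level. The barrier in electronic energy above the reactant at its lowest located minimum in the gas phase, always with the saddle point and the minima on both sides as optimised at B3LYP-D3(BJ)/def2-SVP, comes to 7.1 kcal/mol at B3LYP-D3(BJ)/def2-SVP, 5.9 kcal/mol at B3LYP-D3(BJ)/def2-TZVP, 9.2 kcal/mol at M06-2X/def2-TZVP, 11.8 kcal/mol at ωB97X-D/def2-SVP and 10.6 kcal/mol at ωB97M-V/def2-TZVP. Let us hold each of these against the level of the geometry, one at a time. Set against B3LYP-D3(BJ)/def2-SVP, B3LYP-D3(BJ)/def2-TZVP//B3LYP-D3(BJ)/def2-SVP lowers the barrier, counted from the reactant at its lowest located minimum, by 1.2 kcal/mol, both in electronic energy in the gas phase. Set against B3LYP-D3(BJ)/def2-SVP, M06-2X/def2-TZVP//B3LYP-D3(BJ)/def2-SVP raises the barrier, counted from the reactant at its lowest located minimum, by 2.1 kcal/mol, both in electronic energy in the gas phase. Set against B3LYP-D3(BJ)/def2-SVP, ωB97X-D/def2-SVP//B3LYP-D3(BJ)/def2-SVP raises the barrier, counted from the reactant at its lowest located minimum, by 4.7 kcal/mol, both in electronic energy in the gas phase.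

The medium comes next, on the same saddle point. Going from the gas phase to a conductor-like polarizable continuum model of toluene at B3LYP-D3(BJ)/def2-SVP, in electronic energy, moves the barrier, counted from the reactant at its lowest located minimum, by 1.0 kcal/mol, which counts as about the same. Going from the gas phase to a conductor-like polarizable continuum model of acetonitrile at B3LYP-D3(BJ)/def2-SVP, in electronic energy, raises the barrier, counted from the reactant at its lowest located minimum, by 1.8 kcal/mol. Going from the gas phase to the SMD (solvation model based on density) continuum model of acetonitrile at B3LYP-D3(BJ)/def2-SVP, in electronic energy, raises the barrier, counted from the reactant at its lowest located minimum, by 2.2 kcal/mol.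

Where does the step lead? The step shows a -34.1 kcal/mol reaction energy in electronic energy between the minima at the two ends of the path at B3LYP-D3(BJ)/def2-SVP in the gas phase. The path closes with a -35.8 kcal/mol reaction energy in electronic energy between the minima at the two ends of the path at ωB97M-V/def2-TZVP//B3LYP-D3(BJ)/def2-SVP in the gas phase.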